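`CS[C:8](=[S:7])[O:5][CH2:1]/[CH:2]=[CH:3]/c1ccco1`

A furan ring, bound through the ring carbon next to its oxygen, sits on C3, and a methylsulfanyl group sits on C8, in the step drawn as `CS[C:8](=[S:7])[O:5][CH2:1]/[CH:2]=[CH:3]/c1ccco1>>CS[C:8]([S:7][C@@H:3](c1ccco1)[CH:2]=[CH2:1])=[O:5]`. The step drawn here, read from left to right, is a [3,3] rearrangement of an O-allylic thiono compound to the S-allylic thiolo compound, drawn as one step. The reactant, `CS[C:8](=[S:7])[O:5][CH2:1]/[CH:2]=[CH:3]/c1ccco1`, is a dithiocarbonate in which C8 bears a double bond to S7 and a single bond to O5, and O5 is joined to the methylene carbon C1. C1 is bonded to C2, and C2-C3 is a double bond, trans as drawn, with C3 carrying one hydrogen beside the furan ring. The product, `[CH2:1]=[CH:2][C@@H:3]([S:7][C:8](=[O:5])SC)c1ccco1`, is a dithiocarbonate with two sulfur atoms on C8, the methylsulfanyl sulfur and S7, and with O5 as its carbonyl oxygen. C3 bears S7, the furan ring, one hydrogen and C2, and it is a stereocentre, drawn in one configuration. C2 and C1 make up a vinyl group, with C1 as its methylene end. The new bond S7-C3 forms and O5-C1 breaks. C8-O5 rises to a double bond and S7-C8 drops to a single bond. C1-C2 rises to a double bond and C2-C3 drops to a single bond. All energies are electronic energies in the gas phase; the two levels differ in how the energy is computed, not in the structures: the geometries are those of B3LYP-D3(BJ)/def2-SVP; each reaction energy is taken between the reactant and the product, each at its lowest located minimum. The reaction energy of this step is -4.5 kcal/mol at B3LYP-D3(BJ)/def2-SVP, -6.6 kcal/mol at B3LYP-D3(BJ)/def2-TZVP: a shift of -2.1 kcal/mol. In this class, with 367 steps counted, shifts run from -2.7 kcal/mol to -1.8 kcal/mol in eight cases of ten, with a median of -2.3 kcal/mol; this step, one of those counted, lies inside that span. For a further step of this class, the reaction energy at B3LYP-D3(BJ)/def2-TZVP is estimated as the one at B3LYP-D3(BJ)/def2-SVP less 2.3 kcal/mol, with a margin of 0.5 kcal/mol (how far that span reaches from its median); it is the shift's spread that the margin measures: how near either level comes to the true value is another matter. Applied to this step, the rule turns -4.5 kcal/mol into -6.8 kcal/mol (less 2.3 kcal/mol); the calculation at B3LYP-D3(BJ)/def2-TZVP has -6.6 kcal/mol, a gap of 0.2 kcal/mol, inside the margin; if the 2.3 kcal/mol is left out, the gap comes to 2.1 kcal/mol.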